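`Cl[c:5]1nc[cH:1][n:6][n:9]1.COC(C[C:4]#[CH:8])OC`

Two bonds have to form, C5-C8 and C1-C4, and two have to break, C5-N9 and N6-C1, in `Cl[c:5]1nc[cH:1][n:6][n:9]1.COC(C[C:4]#[CH:8])OC>>COC(C[c:4]1[cH:1]cn[c:5](Cl)[cH:8]1)OC.[N:6]#[N:9]`. The ring of `Cl[c:5]1nc[cH:1][n:6][n:9]1` is six-membered and holds three nitrogen atoms. C5 carries the chlorine and is bonded to N9, while C1 carries a hydrogen and is bonded to N6. N9 and N6 stand next to each other in the ring. The alkyne `[CH:8]#[C:4]CC(OC)OC` brings two carbons: C4, which carries the side chain with the two methoxy groups, and the terminal C8, which carries a hydrogen. With C5-N9 and N6-C1 broken, N9 and N6 are bonded only to each other and leave as `N#N`. The product `COC(Cc1ccnc(Cl)c1)OC` has a six-membered ring with one nitrogen atom, and the chlorine stands on the carbon beside that nitrogen.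

The saddle point of this step and the minima on both sides were optimised at B3LYP-D3(BJ)/def2-SVP, and every other level in this text is a single point on those geometries. As drawn, from left to right, this step is a Diels-Alder reaction of a triazine or pyridazine with an alkyne in which dinitrogen leaves in the same kinetic step. From the saddle point the path followed at this level leads down to the aromatic ring and dinitrogen and passes the bicyclic adduct's geometry without stopping at a minimum.

How high does the saddle point stand above the separated molecules? How far does that number differ from one level to the next? And what energy lies between the two sides of the reaction? As a convention, the level is B3LYP-D3(BJ)/def2-SVP in the gas phase, the energies are given in electronic energy and a barrier is counted from the separated molecules, unless something else is named.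

The shifts come first, each counted from the level of the geometry. A change of basis set alone is the first case: from B3LYP-D3(BJ)/def2-SVP to B3LYP-D3(BJ)/def2-TZVP//B3LYP-D3(BJ)/def2-SVP the barrier, counted from the separated molecules, rises by 4.7 kcal/mol; both barriers are in electronic energy in the gas phase. The second case has another functional on the basis set of the first case: from B3LYP-D3(BJ)/def2-SVP to ωB97M-V/def2-TZVP//B3LYP-D3(BJ)/def2-SVP the barrier, counted from the separated molecules, rises by 4.8 kcal/mol; both barriers are in electronic energy in the gas phase. Two further levels share a functional of their own and differ in basis set. For the first of these, from B3LYP-D3(BJ)/def2-SVP to ωB97X-D/6-311+G(d,p)//B3LYP-D3(BJ)/def2-SVP the barrier, counted from the separated molecules, rises by 5.6 kcal/mol; both barriers are in electronic energy in the gas phase. For the second, from B3LYP-D3(BJ)/def2-SVP to ωB97X-D/def2-TZVP//B3LYP-D3(BJ)/def2-SVP the barrier, counted from the separated molecules, rises by 8.3 kcal/mol; both barriers are in electronic energy in the gas phase.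

The barriers themselves come next, for the same levels, with the level of the geometry at the head of the list. Keeping the structures of the saddle point and of the minima on both sides as B3LYP-D3(BJ)/def2-SVP gave them, the barrier in electronic energy above the separated molecules in the gas phase is 17.5 kcal/mol at B3LYP-D3(BJ)/def2-SVP, 22.2 kcal/mol at B3LYP-D3(BJ)/def2-TZVP, 22.3 kcal/mol at ωB97M-V/def2-TZVP, 23.1 kcal/mol at ωB97X-D/6-311+G(d,p) and 25.8 kcal/mol at ωB97X-D/def2-TZVP.

Now the two ends of the path, taken as separate molecules, from the two reactants to the ring product and dinitrogen. The level of the geometry has a -103.5 kcal/mol reaction energy between the separate, relaxed molecules of the two sides, in electronic energy at B3LYP-D3(BJ)/def2-SVP in the gas phase. Next comes a -102.2 kcal/mol reaction energy between the separate, relaxed molecules of the two sides, in electronic energy at B3LYP-D3(BJ)/def2-TZVP//B3LYP-D3(BJ)/def2-SVP in the gas phase. The third entry is a -104.9 kcal/mol reaction energy between the separate, relaxed molecules of the two sides, in electronic energy at ωB97M-V/def2-TZVP//B3LYP-D3(BJ)/def2-SVP in the gas phase. The remaining two levels, in the order of the shifts, have a -104.8 kcal/mol reaction energy between the separate, relaxed molecules of the two sides, in electronic energy at ωB97X-D/6-311+G(d,p)//B3LYP-D3(BJ)/def2-SVP in the gas phase and a -104.2 kcal/mol reaction energy between the separate, relaxed molecules of the two sides, in electronic energy at ωB97X-D/def2-TZVP//B3LYP-D3(BJ)/def2-SVP in the gas phase.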